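`C[C:8]1=[C:2](Oc2ccccc2)[C:3](=[O:1])[C:6](=[O:9])[O:10]1`

The reactant is built on a ring of five atoms. A methyl group sits on C8 and a phenoxy group on C2, and these two carbons share the ring's double bond. C3 bears the carbonyl oxygen O1. C6 bears the carbonyl oxygen O9 and is joined to C3 and to the ring oxygen O10. The reaction as drawn is `C[C:8]1=[C:2](Oc2ccccc2)[C:3](=[O:1])[C:6](=[O:9])[O:10]1>>C[C:8]([C:2](Oc1ccccc1)=[C:3]=[O:1])=[O:10].[C-:6]#[O+:9]`.

The step drawn here, read from left to right, is a loss of carbon monoxide from a furan-2,3-dione to an alpha-oxoketene.

Two bonds break, O10-C6 and C6-C3, and C6 leaves with O9. In the drawn products, O10-C8 rises to a double bond, C3-C2 rises to a double bond, C6-O9 rises to a triple bond, and C2-C8 drops to a single bond.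

What should happen to the two breaking bonds? The bond between the carbonyl carbons C3 and C6 should be the weakest link. C6-C3 would then lengthen first. The forecaster reasoned that O10-C6 would be the stronger bond and would hold on until C6 had largely left C3. O10-C6 should then give way past the saddle, as a second stage of a path with one barrier. The forecaster pictured the saddle in the middle of the path, with C6-C3 well stretched and O10-C6 still intact. The forecaster argued that losing a stable molecule would keep the barrier from being high, and that breaking a strong carbon-oxygen bond would keep it from being low.

Energies are given in electronic energy at B3LYP-D3(BJ)/def2-SVP in the gas phase, unless something else is named, and a barrier is counted from the minimum at the reactant end of the path. The bond orders are of Wiberg's kind, in the IAO basis.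

How far do O10 and C3 stand from C6 near the start of the stretch? 3% into the stretch of the path in which the bonds change, the electronic energy at B3LYP-D3(BJ)/def2-SVP in the gas phase stands at 6.8 kcal/mol above the minimum at the reactant end of the path; O10-C6 is 1.49 Å long (bond order 0.86), C6-C3 is 1.63 Å long (0.83).

Where does the transition state lie? The transition state comes at 53% of the stretch of the path in which the bonds change. The blind forecast that the transition state would be central does not hold: the two breaking bonds have made 73% of their change in bond order at the transition state, on average: by that measure (under 40% early, over 60% late) it is late; where it lies on the way, in per cent of the stretch, is another measure.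

How high is the barrier? The calculation gives a barrier of 30.1 kcal/mol in electronic energy above the minimum at the reactant end of the path at ωB97M-V/def2-TZVP//B3LYP-D3(BJ)/def2-SVP in the gas phase. The path itself shows a barrier of 30.6 kcal/mol in electronic energy above the minimum at the reactant end of the path at B3LYP-D3(BJ)/def2-SVP in the gas phase. The blind forecast of 30.0 kcal/mol for the barrier in electronic energy above the minimum at the reactant end of the path at B3LYP-D3(BJ)/def2-SVP in the gas phase lies 0.6 kcal/mol under the calculated value and counts as a hit.

Do the two bonds at C6 change together or one after the other? The blind forecast that C6-C3 would change before O10-C6 along the path does not hold: along the path C6-C3 lags behind O10-C6. O10-C6 is half changed at 24% of the stretch of the path in which the bonds change, and C6-C3 is half changed at 43% of that stretch.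

How many stages does the path run through? The blind forecast that the path would run in two stages does not hold: the path has a single stage.

How far do O10 and C3 stand from C6 at the close of the stretch? 99% into the stretch of the path in which the bonds change, the electronic energy at B3LYP-D3(BJ)/def2-SVP in the gas phase stands at 27.6 kcal/mol above the minimum at the reactant end of the path; O10-C6 is 2.53 Å long (bond order 0.07), C6-C3 is 2.73 Å long (0.05).

The point at 99% of that stretch is not the path's end: its energy stands 5.0 kcal/mol above the minimum at the product end of the path. The step has a reaction energy in electronic energy between the minima at the two ends of the path at B3LYP-D3(BJ)/def2-SVP in the gas phase that comes to 22.6 kcal/mol.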